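The structures of `CCC[CH2:2]/[CH:3]=[CH:9]\[CH:4]=[CH2:5]>>CCC/[CH:2]=[CH:3]/[CH:9]=[CH:4]\[CH3:5]` place a propyl chain on C2 and nothing but hydrogen on the other reacting carbons. As drawn, from left to right, this step is a [1,5]-sigmatropic hydrogen shift. The reactant is an open-chain hydrocarbon of eight carbon atoms, neutral and free of heteroatoms. Its two carbon-carbon double bonds, C3-C9 and C4-C5, are conjugated through the single bond C9-C4. The five reacting carbons form an unbranched run: C2, C3, C9, C4, C5. At one end stands C2, a saturated carbon that bears two hydrogens, H2 among them, as well as the propyl chain and its bond to C3. At the other end stands C5, a terminal methylene carbon with two hydrogens. C3, C9 and C4 each carry one hydrogen and no other substituent. The double bond C3-C9 is cis as drawn: C2 and C4 stand on one side of it. H2 leaves C2 and ends on C5, so the H2-C2 bond breaks and the H2-C5 bond forms. Along the chain, C2-C3 rises to a double bond, C3-C9 drops to a single bond, C9-C4 rises to a double bond and C4-C5 drops to a single bond. The three carbons of the propyl chain keep their bonds unchanged. The product is a conjugated diene with new double bonds at C2-C3, trans as drawn, and C9-C4, cis as drawn. C5 is now a methyl carbon with the former H2 as its third hydrogen, and C2 bears one hydrogen and the propyl chain. Barriers from the reactant at its lowest located minimum, in electronic energy, in the gas phase, on geometries optimised at B3LYP-D3(BJ)/def2-SVP. This step's barrier is 34.8 kcal/mol at B3LYP/def2-SVP and 34.9 kcal/mol at B3LYP-D3(BJ)/def2-SVP: it moves by +0.1 kcal/mol. Among the 502 steps of its class computed alike the median move is -1.2 kcal/mol; between -2.9 kcal/mol and +0.6 kcal/mol lie eight of ten: this step lies inside that span. For a next step of this class computed alike: add the class's median to the barrier at B3LYP/def2-SVP and allow for 1.8 kcal/mol: so near the sum came to the barrier at B3LYP-D3(BJ)/def2-SVP in eight of ten or more of these steps. For this step too the sum came within the allowance: 33.6 kcal/mol, 1.3 kcal/mol from its barrier at B3LYP-D3(BJ)/def2-SVP.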